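`O=S(=O)(c1ccccc1)[N:1]=[N+:8]=[N-:5].C[C:6]([N+](=O)[O-])=[CH2:4]`

Five atoms make up the ring in which the bonds change: the three nitrogen atoms N1, N8 and N5 of a linear chain, and the two carbon atoms C4 and C6 of a carbon-carbon double bond. For the phenylsulfonyl member the reaction is drawn as `O=S(=O)(c1ccccc1)[N:1]=[N+:8]=[N-:5].C[C:6]([N+](=O)[O-])=[CH2:4]>>C[C@:6]1([N+](=O)[O-])[N:5]=[N:8][N:1](S(=O)(=O)c2ccccc2)[CH2:4]1`, and for the tert-butyl member as `CC(C)(C)[N:1]=[N+:8]=[N-:5].C[C:6]([N+](=O)[O-])=[CH2:4]>>CC(C)(C)[N:1]1[N:8]=[N:5][C@:6](C)([N+](=O)[O-])[CH2:4]1`. Two bonds form, N1-C4 and N5-C6, and each joins one end of the nitrogen chain to one end of the double bond.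

What differs between the two reactions? The second molecule, `[CH2:4]=[C:6](C)[N+](=O)[O-]`, is the same in both: C6 bears a methyl group and a nitro group, and C4 is a methylene end. The one change is the group on N1. In one member N1 is bonded to the sulfur of a phenylsulfonyl group, and in the other to the central carbon of a tert-butyl group. The varied group therefore sits directly on an atom that gains a bond.

What does this exchange do to the barrier? Unless something else is named, an energy here is an electronic energy at ωB97M-V/def2-TZVP on geometries from B3LYP-D3(BJ)/def2-SVP in the gas phase and a barrier is counted from the separated molecules. In the calculation, from the phenylsulfonyl member to the tert-butyl member the barrier in electronic energy above the separated molecules at ωB97M-V/def2-TZVP//B3LYP-D3(BJ)/def2-SVP in the gas phase goes down by 2.2 kcal/mol, from 17.2 kcal/mol to 15.0 kcal/mol.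

Where on the path does each saddle point stand? The bond orders are of Wiberg's kind, in the IAO basis, at B3LYP-D3(BJ)/def2-SVP. Along the path, the transition state is early in both members.

Next come the new bonds. How long is N1-C4, at the atom that carries the group, and how long is N5-C6, at the far end of the chain? N1-C4 at the transition state of the phenylsulfonyl member, 2.04 Å, is shorter than N5-C6, 2.22 Å. For the other group, N5-C6 at the transition state of the tert-butyl member, 2.22 Å, is longer than N1-C4, 2.04 Å.

Does the exchange on N1 reach the progress of either bond? Setting the two saddle points side by side, the two members are about the same in the N1-C4 distance, the N5-C6 distance, the share of its change in bond order that N1-C4 has made and the share of its change in bond order that N5-C6 has made, all at the transition state.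

Where does the step end? In the drawn products C4-C6 drops to a single bond and N1-N8 drops to a single bond, and a five-membered ring stands closed, with a double bond between N5 and N8. For the two ends of the step, the computed energies give this comparison: the reaction energy in electronic energy between the separate, relaxed molecules of the two sides at ωB97M-V/def2-TZVP//B3LYP-D3(BJ)/def2-SVP in the gas phase for the phenylsulfonyl member, -28.3 kcal/mol, is higher than that for the tert-butyl member, -29.6 kcal/mol.

How do the two barriers stand with the method that supplied the geometries? The barrier in electronic energy above the separated molecules at B3LYP-D3(BJ)/def2-SVP in the gas phase for the tert-butyl member, 9.6 kcal/mol, is lower than that for the phenylsulfonyl member, 10.7 kcal/mol.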